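`CC(C)(c1c(F)c(F)c(F)c(F)c1F)[C:5]#[CH:9].C[S:2][OH:8]>>CC(C)(c1c(F)c(F)c(F)c(F)c1F)/[CH:5]=[CH:9]/[S@:2](C)=[O:8]`

`CCC(C)(C)[C:5]#[CH:9].C[S:2][OH:8]>>CCC(C)(C)/[CH:5]=[CH:9]/[S@:2](C)=[O:8]`

The pair shown is made of two reactions of a single class: from left to right as drawn, a syn addition of a sulfenic acid to an alkyne over five centres, giving the vinyl sulfoxide each time.

One swap separates the two structures: the pentafluorophenyl member carries a pentafluorophenyl ring where the ethyl member carries an ethyl group. The ring is attached through a ring carbon, the ethyl group through its methylene carbon.

Left-hand side, for both members: two separate molecules. One is a terminal alkyne, with the C5-C9 triple bond, a hydrogen on C9 and a quaternary carbon on C5. The other is the sulfenic acid: a methyl group on S2, S2 bonded to O8, and H8 on O8.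

Right-hand side, for both members: one molecule, the vinyl sulfoxide. Two bonds are new here, C5-H8 and C9-S2. So the former H8 sits on C5 and the sulfur sits on C9. One bond is gone, O8-H8, which leaves O8 with no hydrogen. C5-C9, a triple bond on the left, is a double bond on the right. The sulfur-oxygen bond is drawn single on the left and double on the right.

Now the changed group. It sits on neither C5 nor C9. It stands on the quaternary carbon bonded to C5, so it is further off from the atoms whose bonds change, on both sides. On the left, it belongs to the molecule without S2, O8 and H8. On the right, C5 and C9 lie between its quaternary carbon and S2.

Right-hand side less left-hand side, taken between the separate, relaxed molecules of the two sides: that is either member's reaction energy; lower means more negative or less positive, and a lower member is named only where the two differ by more than 1.0 kcal/mol; what is compared throughout is the reaction energy at B3LYP-D3(BJ)/def2-SVP in the gas phase; the four numbers rest on the structures optimised at B3LYP-D3(BJ)/def2-SVP, on which the harmonic frequencies are computed at the same level; free energy is meant at 298.15 K, with each molecule as an ideal gas at 1 atm; both reactions join two molecules into one; the entropy lost with the free motion of two molecules enters only the free energy, with a plus sign.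

The pentafluorophenyl member has a reaction energy of -27.7 kcal/mol in electronic energy, the ethyl member one of -25.9 kcal/mol: a difference of 1.8 kcal/mol, and the pentafluorophenyl member lies lower.

The pentafluorophenyl member's reaction energy in free energy amounts to -12.3 kcal/mol, the ethyl member's to -10.8 kcal/mol; the difference comes to 1.5 kcal/mol, and the lower value belongs to the pentafluorophenyl member.

The difference, the ethyl member's reaction energy less the pentafluorophenyl member's, is itself a reaction energy: that of a formal exchange, the ethyl member's reaction run forwards and the pentafluorophenyl member's run backwards.

The step from electronic energy to free energy changes the reaction energy of the pentafluorophenyl member by +15.4 kcal/mol and that of the ethyl member by +15.1 kcal/mol: the difference goes from +1.8 kcal/mol to +1.5 kcal/mol, a change of 0.3 kcal/mol.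

For 217 pairs from 172 reactions of the class, signs aside, the median is 14.9 kcal/mol for a reaction energy's shift and 0.4 kcal/mol for a difference's change, and 0.8 kcal/mol bounds the change in eight pairs out of ten; of 144 pairs with a lower member in electronic energy, that member is still the lower in free energy in 135, the other one in none, and the call is too close in 9; that count includes this pair.

If the pair is a new one of this class, take the difference in free energy to be its value in electronic energy: within 0.8 kcal/mol of that value eight times out of ten; of the 144 ranked pairs the ranking survives in 135; single reaction energies are shifted at least twice as much, 14.9 kcal/mol against 0.4 kcal/mol in the median; agreement between the two settings is counted; the accuracy of the harmonic treatment is a separate matter.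

In this pair the difference changes by 0.3 kcal/mol, within the rule's 0.8 kcal/mol; in electronic energy as in free energy, the lower reaction energy belongs to the pentafluorophenyl member.

How often such an estimate holds was counted on some computed cases of the class; for further cases it may hold less often.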